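`[BH3-:4][NH3+:1].CC(C)CC[CH:7]=[O:3]`

Boron B4 carries the hydrogen H4, its neighbour N1 carries H1, and the aldehyde carbon C7 sits next to the oxygen O3 and bears one hydrogen and a branched alkyl chain: `[BH3-:4][NH3+:1].CC(C)CC[CH:7]=[O:3]>>[BH2:4][NH2:1].CC(C)CC[CH2:7][OH:3]`.

The step drawn here, read from left to right, is a transfer of two hydrogens from an amine borane to a carbonyl group.

Two bonds must form, H1-O3 and H4-C7, and two must break, H1-N1 and B4-H4. C7-O3 drops to a single bond.

The forecaster reasoned that the hydrogen on boron would be electron-rich and the one on nitrogen electron-poor, and that the carbonyl group would be polarised in the matching sense. It thought B4-H4 would be weak and H1-N1 strong. It reasoned that the cost of the barrier would lie in stretching H1-N1 and in bringing the two molecules into a cyclic arrangement. The forecaster reasoned that the strong new bonds H4-C7 and H1-O3 would replace the carbon-oxygen pi bond. It expected the loss of two hydrogens from the amine borane to cost little, since a boron-nitrogen pi bond would form. It concluded that the step would be exothermic overall.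

Now for the numbers. The level is ωB97M-V/def2-TZVP//B3LYP-D3(BJ)/def2-SVP in the gas phase and the energies are given in electronic energy, unless something else is named; a barrier is counted from the separated molecules. For this step the calculation gives a barrier in electronic energy above the separated molecules at ωB97M-V/def2-TZVP//B3LYP-D3(BJ)/def2-SVP in the gas phase that comes to 4.8 kcal/mol. As for the climb, the blind forecast of 22.0 kcal/mol for the barrier in electronic energy above the separated molecules at ωB97M-V/def2-TZVP//B3LYP-D3(BJ)/def2-SVP in the gas phase lies 17.2 kcal/mol over the calculated value. The overall balance of the two sides comes out as a -22.5 kcal/mol reaction energy in electronic energy between the separate, relaxed molecules of the two sides at ωB97M-V/def2-TZVP//B3LYP-D3(BJ)/def2-SVP in the gas phase. The blind forecast of -26.0 kcal/mol for the reaction energy in electronic energy between the separate, relaxed molecules of the two sides at ωB97M-V/def2-TZVP//B3LYP-D3(BJ)/def2-SVP in the gas phase lies 3.5 kcal/mol under the calculated value.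

Next, the same saddle point in other kinds of energy. The zero-point correction gives a barrier in electronic energy with zero-point energy above the separated molecules at ωB97M-V/def2-TZVP//B3LYP-D3(BJ)/def2-SVP in the gas phase that comes to 4.4 kcal/mol. Enthalpy comes next, with a barrier in enthalpy above the separated molecules at ωB97M-V/def2-TZVP//B3LYP-D3(BJ)/def2-SVP in the gas phase that comes to 3.4 kcal/mol. The free-energy count starts with a barrier in free energy (harmonic, 1 atm) above the separated molecules at ωB97M-V/def2-TZVP//B3LYP-D3(BJ)/def2-SVP in the gas phase that comes to 15.4 kcal/mol.

The treatment of low modes after Grimme puts each vibration's entropy between that of a harmonic oscillator and that of a free rotor, closer to the rotor the softer the vibration, and leaves zero-point energy and enthalpy harmonic. That treatment gives a barrier in free energy (low modes after Grimme, 1 atm) above the separated molecules at ωB97M-V/def2-TZVP//B3LYP-D3(BJ)/def2-SVP in the gas phase that comes to 16.1 kcal/mol. A change of standard state gives a barrier in free energy (harmonic, 1 M) above the separated molecules at ωB97M-V/def2-TZVP//B3LYP-D3(BJ)/def2-SVP in the gas phase that comes to 13.5 kcal/mol. The same change with the Grimme treatment gives a barrier in free energy (low modes after Grimme, 1 M) above the separated molecules at ωB97M-V/def2-TZVP//B3LYP-D3(BJ)/def2-SVP in the gas phase that comes to 14.2 kcal/mol.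

All of that counts from the separated molecules. The two partners also form a complex at the start of the path, and from there the calculation has a barrier in electronic energy above the complex of the two partners at ωB97M-V/def2-TZVP//B3LYP-D3(BJ)/def2-SVP in the gas phase that comes to 15.1 kcal/mol. The free-energy count from that complex gives a barrier in free energy (harmonic, 1 M) above the complex of the two partners at ωB97M-V/def2-TZVP//B3LYP-D3(BJ)/def2-SVP in the gas phase that comes to 14.7 kcal/mol.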